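In the step `CO[C:4]([O:3][CH2:1][C:6](Cl)=[CH2:5])=[S:7]>>CO[C:4](=[O:3])[S:7][CH2:5][C:6](Cl)=[CH2:1]`, which bonds must change, how far has each come at the transition state, and what does the step cost in energy?

C4 carries a methoxy group, a double bond to S7 and a single bond to O3. O3 is joined to the methylene carbon C1, and C1 to C6, which bears the chlorine atom and a double bond to the methylene end C5. S7 and C5 are therefore the two ends of a chain of six atoms: S7, C4, O3, C1, C6, C5. The drawn product has a new bond, S7-C5, and has lost O3-C1. C4-O3 rises to a double bond and S7-C4 drops to a single bond. C1-C6 rises to a double bond and C6-C5 drops to a single bond. The methoxy group stays on C4 and the chlorine atom stays on C6.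

The step drawn here, read from left to right, is a concerted [3,3] rearrangement of an O-allylic thiono compound to the S-allylic thiolo compound.

Three questions remain open. How long are the two bonds at the saddle point, which of them has come further, and where between reactant and product does the saddle point lie?

The bond orders are of Wiberg's kind, in the IAO basis and the charges are IAO charges, at B3LYP-D3(BJ)/def2-SVP. In the optimised saddle point the reacting atoms form a ring of six atoms, in the chair shape, with 2.54 Å for S7-C5 and 1.88 Å for O3-C1 at the transition state. For comparison, the ends of the path have an O3-C1 distance of 1.43 Å at the reactant end of the path and an S7-C5 distance of 1.84 Å at the product end of the path. In the calculation, S7-C5 has covered 33% of the way to its product bond order at the transition state, and O3-C1 has covered 52% of the way to its product bond order. At the transition state, O3-C1 is further along than S7-C5. The pair has a synchronicity of 0.78 at the transition state.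

What of the bonds on either side of the ring? At C4 the saddle point has a bond order of 1.41 for C4-O3 at the transition state and a bond order of 1.33 for S7-C4. At C6 it has a bond order of 1.33 for C1-C6 and a bond order of 1.52 for C6-C5. The saddle point is central, and the path has a single stage.

How does the charge on the two atoms attached to C4 differ between the reactant end and the saddle point? O3 has a charge of -0.29 e on O3 at the reactant end of the path and a charge of -0.39 e on O3 at the transition state. S7 has a charge of -0.26 e on S7 at the reactant end of the path and a charge of -0.19 e on S7 at the transition state.

How high is the climb, and where does the step end? Energies are given in electronic energy at B3LYP-D3(BJ)/def2-TZVP//B3LYP-D3(BJ)/def2-SVP in the gas phase, unless something else is named, and a barrier is counted from the reactant at its lowest located minimum. On the height of the saddle point, one set of structures, the saddle point and the minima on both sides as optimised at B3LYP-D3(BJ)/def2-SVP, gives a barrier in electronic energy above the reactant at its lowest located minimum in the gas phase of 29.3 kcal/mol at B3LYP-D3(BJ)/def2-SVP, 34.4 kcal/mol at M06-2X/6-311+G(d,p), 32.4 kcal/mol at PBE0-D3(BJ)/def2-SVP, 36.2 kcal/mol at ωB97X-D/def2-SVP and 27.2 kcal/mol at B3LYP-D3(BJ)/def2-TZVP. As for a surrounding medium, going from the gas phase to the SMD (solvation model based on density) continuum model of acetonitrile at B3LYP-D3(BJ)/def2-SVP, in electronic energy, lowers the barrier, counted from the reactant at its lowest located minimum, by 3.2 kcal/mol, and going from the gas phase to the SMD (solvation model based on density) continuum model of toluene at B3LYP-D3(BJ)/def2-SVP, in electronic energy, lowers the barrier, counted from the reactant at its lowest located minimum, by 1.4 kcal/mol. The step closes with a reaction energy of -16.4 kcal/mol between the reactant and the product, each at its lowest located minimum, in electronic energy at B3LYP-D3(BJ)/def2-TZVP//B3LYP-D3(BJ)/def2-SVP in the gas phase.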